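The alcohol `CNC(C)C[OH:8]` carries its hydroxyl group, O8 with H8, on a methylene carbon. The neighbouring carbon bears a methyl group and a methylamino group, so the amine nitrogen stands two carbons away from O8. The partner `[NH:6]=[O:9]` is small: N6 carries one hydrogen and is doubly bonded to O9. In the product `CNC(C)C[O:8][NH:6][OH:9]` the chain runs from the methylene carbon through O8 and N6 to O9, and the former H8 now sits on O9. Written with labels, the step is `CNC(C)C[OH:8].[O:9]=[NH:6]>>CNC(C)C[O:8][NH:6][OH:9]`. Reading the two sides against each other, N6-O8 forms, O9-H8 forms, O8-H8 breaks, and N6-O9 drops to a single bond. The reacting atoms O8, H8, O9 and N6 close a ring of four atoms at the transition state.

From the structures alone, the forecaster reasoned that O8 would attack N6 as a nucleophile while H8 would migrate to O9. The forecaster argued that the cramped ring should force the shared proton away from a linear arrangement, and that this geometric compromise should set the height of the barrier. It thought that N6 would be a good electrophile and O8 a reasonable nucleophile, so that the barrier should stay under that of an addition to an ordinary carbonyl group. The amine was thought to be too remote to take part. The forecaster reasoned that the oxygen-nitrogen contact would build up ahead of the proton transfer, because it should polarise the nitrosyl bond and make O9 more basic. Since neither event should finish before the other starts, the forecaster expected a central transition state and a path in one continuous stage.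

Following the path needs two conventions. For the energies, the level is B3LYP-D3(BJ)/def2-SVP in the gas phase and the energies are given in electronic energy, unless something else is named; a barrier is counted from the complex of the two partners. For the bonding, charges are IAO charges and bond orders are Wiberg bond orders in the IAO basis.

The place to look on the way up is the ring itself, with the distance from O8 to N6 on one side and the position of H8 between the two oxygens on the other: 49% into the stretch of the path in which the bonds change, the electronic energy at B3LYP-D3(BJ)/def2-SVP in the gas phase stands at 31.5 kcal/mol above the complex of the two partners; N6-O8 is 1.76 Å long (bond order 0.44), O9-H8 is 1.65 Å long (0.10), O8-H8 is 0.99 Å long (0.75). The top of the path is then the next question. The calculation finds a 43.0 kcal/mol barrier in electronic energy above the complex of the two partners at B3LYP-D3(BJ)/def2-SVP in the gas phase, and on the same geometries it gives a 45.4 kcal/mol barrier in electronic energy above the complex of the two partners at ωB97M-V/def2-TZVP//B3LYP-D3(BJ)/def2-SVP in the gas phase. On the height, the blind forecast of 32.0 kcal/mol for the barrier in electronic energy above the complex of the two partners at B3LYP-D3(BJ)/def2-SVP in the gas phase lies 11.0 kcal/mol under the calculated value. Where this summit lies is also settled: the blind forecast that the transition state would be central holds: judged by how far the bond changes have come, the transition state is central.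

Beyond the top, the thing to watch is where H8 has come to rest and what remains of its old bond to O8. Near the product end, 97% into the stretch of the path in which the bonds change, the electronic energy at B3LYP-D3(BJ)/def2-SVP in the gas phase stands at 12.1 kcal/mol above the complex of the two partners; N6-O8 is 1.53 Å long (bond order 0.94), O9-H8 is 0.98 Å long (0.80), O8-H8 is 1.85 Å long (0.07). As for the profile between the two ends, the blind forecast that the path would run in one stage holds: the path runs in one stage. Turning to the sequence of the bond changes: the forecast that N6-O8 would change before O9-H8 along the path has the numbers leaning in its favour: they put N6-O8 ahead on the way up, though not by enough on every measure for a firm call.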